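`C[CH:9]=[O:3].N[NH:7][NH:8][OH:4]`

How far does the barrier for this double hydrogen transfer depend on the level of theory you pick?

Start with the bonds. Two have to be made, C9-H8 and O3-H4, and two have to be broken, H8-N8 and H4-O4. Look at the two molecules, `C[CH:9]=[O:3]` and `N[NH:7][NH:8][OH:4]`. N8 carries H8 and O4 carries H4, and the carbonyl group of the first molecule takes up both hydrogens: H8 goes to C9, and H4 goes to O3. C9-O3 drops to a single bond, and N8-O4 rises to a double bond. The products are `CCO` and `NNN=O`. Both hydrogens move in the same step, and at the saddle point six of the named atoms form a ring, with a bond that changes lying outside it.

That saddle point and the minima on both sides were optimised at B3LYP-D3(BJ)/def2-SVP in the gas phase, and every other level here is a single point on those geometries. Three questions are then open. What does each other level do to the barrier? How high does the barrier stand at each one? And what does the reaction energy come to from level to level?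

First a convention: unless something else is named, an energy here is an electronic energy at B3LYP-D3(BJ)/def2-SVP in the gas phase, and a barrier is counted from the separated molecules. Let us take the single points one at a time. Set against B3LYP-D3(BJ)/def2-SVP, B3LYP/def2-SVP//B3LYP-D3(BJ)/def2-SVP raises the barrier, counted from the separated molecules, by 4.2 kcal/mol, both in electronic energy in the gas phase. Then comes the second single point. Set against B3LYP-D3(BJ)/def2-SVP, M06-2X/def2-TZVP//B3LYP-D3(BJ)/def2-SVP raises the barrier, counted from the separated molecules, by 11.7 kcal/mol, both in electronic energy in the gas phase. That leaves the third. Set against B3LYP-D3(BJ)/def2-SVP, ωB97M-V/def2-TZVP//B3LYP-D3(BJ)/def2-SVP raises the barrier, counted from the separated molecules, by 13.5 kcal/mol, both in electronic energy in the gas phase.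

Now for the barriers themselves. Going through the levels in the same order, the barrier in electronic energy above the separated molecules in the gas phase, always with the saddle point and the minima on both sides as optimised at B3LYP-D3(BJ)/def2-SVP, comes to 20.7 kcal/mol at B3LYP-D3(BJ)/def2-SVP, 25.0 kcal/mol at B3LYP/def2-SVP, 32.4 kcal/mol at M06-2X/def2-TZVP and 34.2 kcal/mol at ωB97M-V/def2-TZVP.

The reaction energy is the last thing you need, taken between the starting molecules and the products. For the level of the geometries, the calculation gives a reaction energy in electronic energy between the separate, relaxed molecules of the two sides at B3LYP-D3(BJ)/def2-SVP in the gas phase that comes to -9.4 kcal/mol. Beside it stands a reaction energy in electronic energy between the separate, relaxed molecules of the two sides at B3LYP/def2-SVP//B3LYP-D3(BJ)/def2-SVP in the gas phase that comes to -9.4 kcal/mol. The next single point yields a reaction energy in electronic energy between the separate, relaxed molecules of the two sides at M06-2X/def2-TZVP//B3LYP-D3(BJ)/def2-SVP in the gas phase that comes to -7.0 kcal/mol. The remaining one ends the list with a reaction energy in electronic energy between the separate, relaxed molecules of the two sides at ωB97M-V/def2-TZVP//B3LYP-D3(BJ)/def2-SVP in the gas phase that comes to -6.8 kcal/mol.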